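In `COC[C@@H]1C[C@H:4]2[N:1]=[N:7][C@@H:6]1[CH:2]=[N:9]2>>COC[C@@H]1C[CH:4]=[N:9][CH:2]=[CH:6]1.[N:7]#[N:1]` the bonds to break are C6-N7 and N1-C4, and what has to be made is extra bonding between atoms already joined. As drawn, from left to right, this step is a retro-Diels-Alder loss of dinitrogen from the bicyclic adduct of an azine and an alkene. The reactant `COC[C@@H]1C[C@@H:4]2[N:9]=[CH:2][C@H:6]1[N:7]=[N:1]2` is a bicycle with C4 and C6 as its two bridgeheads, each carrying one hydrogen. Three bridges of two atoms run between them. One is N1 and N7, joined by a double bond, with N1 on C4 and N7 on C6. Another is N9 and C2, also joined by a double bond, with N9 on C4 and C2 on C6; C2 carries one hydrogen. The remaining bridge is all carbon: a methylene on C4, and beside it a ring carbon on C6 that carries a methoxymethyl group. With C6-N7 and N1-C4 gone, N7-N1 rises to a triple bond and leaves as dinitrogen, `N#N`. The other product, `COC[C@H]1[CH:6]=[CH:2][N:9]=[CH:4]C1`, is a six-membered ring with one nitrogen, N9, in which C4-N9 rises to a double bond, C6-C2 rises to a double bond and N9-C2 drops to a single bond. Geometries from B3LYP-D3(BJ)/def2-SVP; on them electronic energies in the gas phase, barriers from the reactant at its lowest located minimum. 9.1 kcal/mol at B3LYP-D3(BJ)/def2-SVP, 7.9 kcal/mol at B3LYP-D3(BJ)/def2-TZVP: this step's barrier moves by -1.2 kcal/mol between the two. Its class, 376 steps computed alike, has a median of -1.3 kcal/mol for that change, with eight of ten from -1.5 kcal/mol to -1.1 kcal/mol: this step lies inside that span. An estimate for a next step of the class computed alike: its barrier at B3LYP-D3(BJ)/def2-SVP and the class's median on top, 0.2 kcal/mol either way, for the barrier at B3LYP-D3(BJ)/def2-TZVP; eight of ten or more of the counted steps bear that out. Taken as it is, this step's barrier at B3LYP-D3(BJ)/def2-SVP misses the one at B3LYP-D3(BJ)/def2-TZVP by 1.2 kcal/mol; the sum with the median, 7.8 kcal/mol, is 0.1 kcal/mol off, within the allowance. This step is itself among the 376 steps counted.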